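`N#C[C:2]1=[C:4](C#N)[C@H:3]2[CH2:1][CH2:10][C@@H:9]1[CH:7]=[C:11]2c1cc(F)cc(F)c1`

Which groups sit on or next to the reacting atoms? C2 and C4 each carry a cyano group, and these two carbons share a ring double bond. C11 carries a difluorophenyl group and shares the second ring double bond with C7. C3 is a bridgehead bonded to C4 and C11, and C9 is a bridgehead bonded to C2 and C7. The two methylene carbons C1 and C10 form the saturated bridge from C3 to C9.

The step as drawn is `N#C[C:2]1=[C:4](C#N)[C@H:3]2[CH2:1][CH2:10][C@@H:9]1[CH:7]=[C:11]2c1cc(F)cc(F)c1>>N#C[c:2]1[c:4](C#N)[cH:3][c:11](-c2cc(F)cc(F)c2)[cH:7][cH:9]1.[CH2:1]=[CH2:10]`.

The step drawn here, read from left to right, is a retro-Diels-Alder loss of an alkene from a bicyclooctadiene to an arene.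

The bonds that break are C3-C1 and C9-C10. C1 and C10 leave as the alkene, and the six-membered ring that stays behind is the arene.

What might one foresee from these structures alone? The forecaster reasoned that the step would pass through a single saddle point in one stage. It argued that a diradical would be much higher in energy than the arene. The forecaster expected C3-C1 to change before C9-C10. It reasoned that C3 would be flanked by the aryl-bearing carbon and a cyano-bearing carbon, and that C9 would be flanked by a cyano-bearing carbon and an unsubstituted alkene carbon. The forecaster judged that both bonds would have to stretch considerably before the new ring was stabilised, so the transition state should be central. The forecaster thought the two cyano groups would lower the barrier slightly by weakening the bonds at C3 and C9. It also guessed a height for the barrier.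

Now to the calculation. Barriers are counted from the minimum at the reactant end of the path; unless something else is named they are given in electronic energy, in the gas phase, at B3LYP-D3(BJ)/def2-SVP. The charges are IAO charges and the bond orders are of Wiberg's kind, in the IAO basis.

How long are C3-C1 and C9-C10 on the way up? At 27% of the stretch of the path in which the bonds change the electronic energy at B3LYP-D3(BJ)/def2-SVP in the gas phase is 25.2 kcal/mol above the minimum at the reactant end of the path, with C3-C1 at 1.91 Å (bond order 0.72), C9-C10 at 1.95 Å (0.69).

Where does the transition state lie? The transition state lies at 46% of the stretch of the path in which the bonds change. The blind forecast that the transition state would be central holds: the two breaking bonds have made 52% of their change in bond order at the transition state, on average: by that measure (under 40% early, over 60% late) it is central; where it lies on the way, in per cent of the stretch, is another measure.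

Do C3-C1 and C9-C10 change together or one after the other? The blind forecast that C3-C1 would change before C9-C10 along the path does not hold: along the path C9-C10 and C3-C1 change together. C3-C1 is half changed at 45% of the stretch of the path in which the bonds change, and C9-C10 is half changed at 44% of that stretch.

How many stages does the path have? The blind forecast that the path would run in one stage holds: the path runs in one stage.

How high is the barrier? The climb comes out as a barrier of 36.7 kcal/mol in electronic energy above the minimum at the reactant end of the path at ωB97M-V/def2-TZVP//B3LYP-D3(BJ)/def2-SVP in the gas phase. The path itself has a barrier of 31.0 kcal/mol in electronic energy above the minimum at the reactant end of the path at B3LYP-D3(BJ)/def2-SVP in the gas phase. The blind forecast of 34.0 kcal/mol for the barrier in electronic energy above the minimum at the reactant end of the path at B3LYP-D3(BJ)/def2-SVP in the gas phase lies 3.0 kcal/mol over the calculated value.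

Past the saddle point, C3-C1 and C9-C10 are the bonds to look at once more: at 50% of the stretch of the path in which the bonds change the electronic energy at B3LYP-D3(BJ)/def2-SVP in the gas phase is 30.7 kcal/mol above the minimum at the reactant end of the path, with C3-C1 at 2.15 Å (bond order 0.40), C9-C10 at 2.17 Å (0.38).

The point at 50% of that stretch is not the path's end: its energy stands 30.3 kcal/mol above the minimum at the product end of the path. The calculation gives a reaction energy of 0.4 kcal/mol in electronic energy between the minima at the two ends of the path at B3LYP-D3(BJ)/def2-SVP in the gas phase.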